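In `CC(=O)[N-:1][N+:3](C)=[CH2:8].Br[C:6]#[CH:4]>>CC(=O)[N:1]1[N:3](C)[CH2:8][C:6](Br)=[CH:4]1`, two bonds have to be made, C8-C6 and N1-C4, and none has to be broken outright. The step drawn here, read from left to right, is a 1,3-dipolar cycloaddition of an azomethine imine to an alkyne. The first molecule on the left, `CC(=O)[N-:1][N+:3](C)=[CH2:8]`, has a reacting chain of three atoms, N1, N3 and C8. N1 bears a formal negative charge and an acetyl group. N3 bears a formal positive charge and a methyl group, and it is singly bonded to N1 and doubly bonded to C8. C8 is a methylene end with two hydrogens. The second molecule, `Br[C:6]#[CH:4]`, is bromoethyne: C6 bears the bromine, C4 bears the one hydrogen, and the two carbons share a triple bond. The right side shows one molecule, `CC(=O)[N:1]1[N:3](C)[CH2:8][C:6](Br)=[CH:4]1`, a five-membered ring of N1, N3, C8, C6 and C4 with no formal charges. In that ring C8-N3 drops to a single bond and C6-C4 drops to a double bond. The new bond at C8 joins the methylene carbon to the bromine-bearing carbon, and the new bond at N1 joins the acetyl-bearing nitrogen to the carbon with the hydrogen. The comparison is of electronic energies in the gas phase; reaction energies are differences between the separate, relaxed molecules of the two sides; one set of geometries, optimised at B3LYP-D3(BJ)/def2-SVP, serves both levels. From B3LYP/def2-SVP to B3LYP-D3(BJ)/def2-SVP this step's reaction energy goes from -60.7 kcal/mol to -67.6 kcal/mol; the shift is -6.9 kcal/mol. For this class (137 counted steps), shifts run from -9.4 kcal/mol to -6.8 kcal/mol in eight cases of ten, with a median of -7.9 kcal/mol; this step is among those counted and lies inside that span. As to a further step of the class, take 7.9 kcal/mol off its reaction energy at B3LYP/def2-SVP to estimate the one at B3LYP-D3(BJ)/def2-SVP, give or take 1.5 kcal/mol, that span's farthest reach from its median; the margin tells how well the one level can stand in for the other in this class, not how accurate either is. This step by the rule: -60.7 kcal/mol less 7.9 kcal/mol comes to -68.6 kcal/mol, against -67.6 kcal/mol at B3LYP-D3(BJ)/def2-SVP; the difference, 1.0 kcal/mol, is inside the margin.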